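`[H]/N=C1/[N:6]=[CH:4][N:1](C)[C:3]1=C`

C3-N6 has to be made and N1-C3 has to be broken in the step `[H]/N=C1/[N:6]=[CH:4][N:1](C)[C:3]1=C>>[H]/N=C1/[N:6](/[CH:4]=[N:1]/C)[C:3]1=C`. A carbon-nitrogen bond forms, a carbon-nitrogen bond breaks, a carbon-nitrogen single bond becomes a double bond and a carbon-nitrogen double bond becomes a single bond: this step and the other members of its class, steps that start from one molecule, taken from two public data sets and computed anew, share this pattern of bonds. The class takes in which changing bonds share an atom and leaves out all else in a structure; in size the members go up to 9 non-hydrogen atoms. The reactant is a ring of five atoms, running from N1 through C3, an unlabelled carbon, N6 and C4 back to N1. N1 bears a methyl group and has single bonds to C3 and C4. C3 carries an exocyclic methylene group through a double bond. The unlabelled carbon, which stands between C3 and N6, carries an imino group whose nitrogen bears a hydrogen. C4 bears one hydrogen and has a double bond to N6, and N6 bears nothing beyond its two ring bonds. The atom that changes partners is C3: N1-C3 breaks and C3 takes N6 in its place, across C4. At the saddle point N1, C3, N6 and C4 make up a ring of four atoms. N1-C4 rises to a double bond and C4-N6 drops to a single bond. New in the product is a ring of three atoms, made of N6, C3 and the unlabelled carbon. Outside that ring, N6 now bears an open chain: C4 with its hydrogen, doubly bonded to N1, which holds the methyl group. Gas phase, electronic energies, barriers from the minimum at the reactant end of the path; the geometries come from B3LYP-D3(BJ)/def2-SVP. +4.5 kcal/mol: by so much this step's barrier moves from B3LYP-D3(BJ)/def2-SVP, 93.7 kcal/mol, to ωB97M-V/def2-TZVP, 98.2 kcal/mol. Among the 83 steps of its class computed alike the median move is -0.6 kcal/mol; between -2.2 kcal/mol and +4.5 kcal/mol lie eight of ten: this step lies at the upper edge of that span. The class moves by -0.6 kcal/mol in the median, by less than its allowance; on a single step the median may help or not; the barrier at ωB97M-V/def2-TZVP of a next step computed alike is estimated by its barrier at B3LYP-D3(BJ)/def2-SVP with the class's median added, give or take 5.1 kcal/mol: it held in eight of ten or more of these steps. Taken as it is, this step's barrier at B3LYP-D3(BJ)/def2-SVP misses the one at ωB97M-V/def2-TZVP by 4.5 kcal/mol; the sum with the median, 93.1 kcal/mol, is 5.1 kcal/mol off, within the allowance; for this one step adding the median widens the miss. The 83 steps counted include this step.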